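How can one saddle point have several barriers, and what number belongs to this step?

Begin with the drawing, `FC(F)(F)c1cccc(/[CH:9]=[CH:4]/[CH2:6][S:1][C:2]#[N:8])c1>>FC(F)(F)c1cccc([C@@H:9]([N:8]=[C:2]=[S:1])[CH:4]=[CH2:6])c1`. C9 bears an aryl ring with a trifluoromethyl group at the meta position, and C9 is joined by a double bond to C4. C6 is a methylene end bonded to S1, and S1 carries the cyano group made of C2 and N8. Comparing the two sides, N8-C9 forms and S1-C6 breaks. C4-C9 drops to a single bond, while C6-C4 rises to a double bond. C2-S1 also rises to a double bond, while C2-N8 drops from a triple to a double bond. At the transition state the reacting atoms form a ring of six atoms.

As drawn, from left to right, this step is a [3,3]-sigmatropic rearrangement of an allylic cyanate or thiocyanate to an isocyanate or isothiocyanate.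

Before any number, think about what the structures alone suggested. The forecaster reasoned that the aryl ring should spread the partial radical or cationic character at C9. It thought the meta trifluoromethyl group would have a small influence. The forecaster judged that the weak carbon-sulfur bond and the aryl ring should give a barrier typical of concerted shifts through six atoms. For the energy balance, the forecaster reasoned that the conjugation between the double bond and the aryl ring would be lost. It argued that the isothiocyanate group should be intrinsically more stable than the thiocyanate group. It expected that preference to outweigh the lost conjugation and leave the step downhill.

Now to your question: one saddle point carries several correct barriers, and each needs its terms named. To keep things clear, unless something else is named, an energy here is an electronic energy at ωB97M-V/def2-TZVP on geometries from B3LYP-D3(BJ)/def2-SVP in the gas phase and a barrier is counted from the minimum at the reactant end of the path. On those terms the step has a 26.6 kcal/mol barrier above the minimum at the reactant end of the path, in electronic energy at ωB97M-V/def2-TZVP//B3LYP-D3(BJ)/def2-SVP in the gas phase. On the height of the climb, the blind forecast of 26.0 kcal/mol for the barrier in electronic energy above the minimum at the reactant end of the path at ωB97M-V/def2-TZVP//B3LYP-D3(BJ)/def2-SVP in the gas phase proved 0.6 kcal/mol too low, which counts as a hit.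

Next, keep the geometries and vary the method. One set of structures, the saddle point and the minima on both sides as optimised at B3LYP-D3(BJ)/def2-SVP, gives a barrier in electronic energy above the minimum at the reactant end of the path in the gas phase of 18.1 kcal/mol at B3LYP-D3(BJ)/def2-SVP, 17.5 kcal/mol at B3LYP-D3(BJ)/6-31G(d), 25.2 kcal/mol at M06-2X/6-311+G(d,p), 25.2 kcal/mol at ωB97X-D/6-311+G(d,p) and 26.6 kcal/mol at ωB97M-V/def2-TZVP. Each method can then be set against the one that made the geometries. Set against B3LYP-D3(BJ)/def2-SVP, B3LYP-D3(BJ)/6-31G(d)//B3LYP-D3(BJ)/def2-SVP moves the barrier, counted from the minimum at the reactant end of the path, by 0.6 kcal/mol: the two values count as about the same; both barriers are in electronic energy in the gas phase. Next, set against B3LYP-D3(BJ)/def2-SVP, M06-2X/6-311+G(d,p)//B3LYP-D3(BJ)/def2-SVP raises the barrier, counted from the minimum at the reactant end of the path, by 7.1 kcal/mol; both barriers are in electronic energy in the gas phase. The third comparison runs the same way: set against B3LYP-D3(BJ)/def2-SVP, ωB97X-D/6-311+G(d,p)//B3LYP-D3(BJ)/def2-SVP raises the barrier, counted from the minimum at the reactant end of the path, by 7.1 kcal/mol; both barriers are in electronic energy in the gas phase.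

The medium comes last, with two continuum models for each of two solvents. At B3LYP-D3(BJ)/def2-SVP, in electronic energy, a conductor-like polarizable continuum model of toluene in place of the gas phase moves the barrier, counted from the minimum at the reactant end of the path, by 0.2 kcal/mol: the two values count as about the same; at B3LYP-D3(BJ)/def2-SVP, in electronic energy, the SMD (solvation model based on density) continuum model of toluene in place of the gas phase moves the barrier, counted from the minimum at the reactant end of the path, by 0.4 kcal/mol: the two values count as about the same. With the other solvent, at B3LYP-D3(BJ)/def2-SVP, in electronic energy, a conductor-like polarizable continuum model of acetonitrile in place of the gas phase moves the barrier, counted from the minimum at the reactant end of the path, by 0.3 kcal/mol: the two values count as about the same; at B3LYP-D3(BJ)/def2-SVP, in electronic energy, the SMD (solvation model based on density) continuum model of acetonitrile in place of the gas phase moves the barrier, counted from the minimum at the reactant end of the path, by 0.5 kcal/mol: the two values count as about the same.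

That covers the climb, and what remains is where the step leads. The path shows a reaction energy that comes to -6.3 kcal/mol between the minima at the two ends of the path, in electronic energy at B3LYP-D3(BJ)/def2-SVP in the gas phase. The step has a reaction energy that comes to -0.6 kcal/mol between the minima at the two ends of the path, in electronic energy at ωB97M-V/def2-TZVP//B3LYP-D3(BJ)/def2-SVP in the gas phase. The blind forecast of -4.0 kcal/mol for the reaction energy in electronic energy between the minima at the two ends of the path at ωB97M-V/def2-TZVP//B3LYP-D3(BJ)/def2-SVP in the gas phase proved 3.4 kcal/mol too low.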